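Bonds to make and break in `Fc1ccc([C:8]#[N+:6][N-:5][C:4](c2ccccc2)=[O:3])cc1>>Fc1ccc(-[c:8]2[o:3][c:4](-c3ccccc3)[n:5][n:6]2)cc1`: C8-O3 forms, and no bond breaks outright. As drawn, from left to right, this step is a ring closure of an N-acyl nitrile imine to a 1,3,4-oxadiazole.

The left side, `[O:3]=[C:4]([N-:5][N+:6]#[C:8]c1ccc(F)cc1)c1ccccc1`, is an open chain: read along it as C8, N6, N5, C4, with O3 as the carbonyl oxygen on C4. The drawing gives N6 a formal plus charge and N5 a formal minus charge, and the molecule as a whole is neutral. C8 is the carbon of the triple bond to N6, and it carries a para-fluorophenyl group. C4 carries a plain phenyl group. The right side, `Fc1ccc(-[c:8]2[n:6][n:5][c:4](-c3ccccc3)[o:3]2)cc1`, is a five-membered ring of O3, C4, N5, N6 and C8, with no formal charges anywhere. Note for later: the atom count is identical on the two sides, one molecule on each, and no hydrogen moves. The ring closes by joining O3, at one end of the chain, to C8 at the other end. C8 goes from two bonded neighbours on the left to three on the right, and O3 goes from one to two. Writing the ring with localised double bonds, C8-N6 drops to a double bond, C4-O3 drops to a single bond and N5-C4 rises to a double bond. The carbonyl group is gone on the right side, and O3 is now the ring oxygen.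

In this class one molecule becomes another; both reaction energies are taken between the reactant and the product, each at its lowest located minimum, the reactant side's energy being taken off the product side's; geometries, harmonic frequencies and energies are all computed at B3LYP-D3(BJ)/def2-SVP in the gas phase; free energies are for ideal gases at 298.15 K, each species at 1 atm. For this step the calculation gives a reaction energy of -32.7 kcal/mol in electronic energy and of -29.0 kcal/mol in free energy: its correction is +3.7 kcal/mol. Zero-point energy and thermal enthalpy give +0.7 kcal/mol of the correction, the entropy term +3.0 kcal/mol. Whatever the class, over 14,077 computed steps in which one molecule becomes another, the largest with 26 non-hydrogen atoms, the corrections centre on a median of 0.0 kcal/mol, with four in five between -1.7 kcal/mol and +2.8 kcal/mol; where no class is known, nothing is added to the electronic reaction energy; keep a margin of 2.8 kcal/mol. In this one class 134 steps are counted: median correction +3.7 kcal/mol, four fifths of them between +3.3 kcal/mol and +4.4 kcal/mol; this step's own correction lies inside that range. With the class known, add 3.7 kcal/mol to a further step's electronic reaction energy to get the one in free energy, with a margin of 0.7 kcal/mol, as far as that range reaches from the median; such a margin covers the correction alone and says nothing of how accurate either reaction energy is. On this step the coarser rule adds nothing: -32.7 kcal/mol against -29.0 kcal/mol computed, 3.7 kcal/mol apart, outside the coarser rule's margin of 2.8 kcal/mol. The class's rule on this step: -32.7 kcal/mol plus 3.7 kcal/mol gives -29.0 kcal/mol, which is the computed value to the tenth; here the class's rule comes nearer. B3LYP-D3(BJ)/def2-SVP puts this step's electronic reaction energy too high: on the same geometries ωB97M-V/def2-TZVP gives -41.3 kcal/mol.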